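At first sight the forecaster thought of a ketene adding across the carbonyl of an aldehyde to give a four-membered lactone. Partner A is `O=[C:5]=[CH:8]F`, which bears C5 and C8, and partner B is `[O:3]=[CH:1]C1CC1`, which bears C1 and O3. Partner A carries a fluorine and one hydrogen on C8, and C5 sits in the middle, doubly bonded to C8 and to its oxygen. Partner B has a cyclopropyl ring on C1, and that ring takes no part in the change. The product is a four-membered ring with the fluorine and the cyclopropyl group on neighbouring carbons. Two new bonds must form: C5-O3, from the central ketene carbon to the aldehyde oxygen, and C8-C1, from the fluorine-bearing carbon to the aldehyde carbon. C8-C5 drops to a single bond and C1-O3 drops to a single bond.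

The forecaster reasoned that C5 would be strongly electrophilic and that the aldehyde oxygen would attack it. The C5-O3 bond should then be the further formed of the two at the saddle point, and C8-C1 should be only beginning. The forecaster judged that the fluorine on C8 would ease the climb, and that an aldehyde without a catalyst would be a poor nucleophile that keeps the climb from getting easy. The forecaster pictured C5-O3 as short at the saddle point and C8-C1 as long; it guessed a figure for each and one for the barrier. Even so the forecaster expected a transition state central along the path.

The calculation locates a saddle point with a single imaginary frequency of 365i cm-1, and along the path the bonds change in one stage. In that motion, C5-O3 makes up 49% of the stretching of the two forming bonds in the imaginary mode, and C8-C1 makes up 51% of the stretching of the two forming bonds in the imaginary mode.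

Take the carbon-oxygen contact. The optimised structure has C5-O3 at 1.60 Å at the transition state, against C5-O3 at 1.37 Å at the product end of the path. The blind forecast of 1.85 Å for C5-O3 at the transition state was 0.25 Å too long.

The carbon-carbon contact comes next. Here the same structure has C8-C1 at 2.46 Å, against C8-C1 at 1.54 Å at the product end of the path. The blind forecast of 2.35 Å for C8-C1 at the transition state was 0.11 Å too short, which counts as a hit.

How far have the bonds come at this point? Bond orders are Wiberg bond orders in the IAO basis and charges are IAO charges, at B3LYP-D3(BJ)/def2-SVP. For the new bonds the saddle point has C5-O3 with a bond order of 0.60 at the transition state and C8-C1 with a bond order of 0.27. The old double bonds appear there as C8-C5 with a bond order of 1.33 and C1-O3 with a bond order of 1.28. C5-O3 stands at 55% of its change in bond order, and C8-C1 stands at 28% of its change in bond order. On average the two forming bonds stand at 41% of their change in bond order, and the two bonds come out with a synchronicity of 0.67 at the transition state. Now the place of the saddle point along the path: the blind forecast that the transition state would be central holds: the saddle point is central.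

What does it cost to get the two molecules into that shape? Energies are given in electronic energy with zero-point energy at ωB97M-V/def2-TZVP//B3LYP-D3(BJ)/def2-SVP in the gas phase, unless something else is named, and a barrier is counted from the complex of the two partners. The electronic distortion energy of partner B at B3LYP-D3(BJ)/def2-SVP in the gas phase, 8.4 kcal/mol, is smaller than that of partner A, 24.6 kcal/mol. Set against these distortions is an electronic interaction energy of -16.0 kcal/mol between the two distorted partners at the transition state at B3LYP-D3(BJ)/def2-SVP in the gas phase.

Which way does charge move between the two molecules on the way up? Partner B has given up 0.14 e of charge at the transition state, and partner A has taken up 0.14 e of charge at the transition state. The frontier orbitals are the next thing to look at. The gap from the HOMO of partner B to the LUMO of partner A at B3LYP-D3(BJ)/def2-SVP, 4.7 eV, is smaller than the gap from the HOMO of partner A to the LUMO of partner B at B3LYP-D3(BJ)/def2-SVP, 5.9 eV.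

For the whole step, from one end of the path to the other, the calculation gives a -35.3 kcal/mol reaction energy in electronic energy with zero-point energy between the minima at the two ends of the path at ωB97M-V/def2-TZVP//B3LYP-D3(BJ)/def2-SVP in the gas phase.

That leaves the height of the climb itself. In the calculation, keeping the structures of the saddle point and of the minima on both sides as B3LYP-D3(BJ)/def2-SVP gave them, the barrier in electronic energy with zero-point energy above the complex of the two partners in the gas phase is 23.7 kcal/mol at B3LYP-D3(BJ)/def2-SVP, 26.1 kcal/mol at M06-2X/6-311+G(d,p), 20.5 kcal/mol at PBE0-D3(BJ)/def2-SVP, 25.9 kcal/mol at ωB97X-D/def2-SVP and 25.9 kcal/mol at ωB97M-V/def2-TZVP. The blind forecast of 22.0 kcal/mol for the barrier in electronic energy with zero-point energy above the complex of the two partners at ωB97M-V/def2-TZVP//B3LYP-D3(BJ)/def2-SVP in the gas phase was 3.9 kcal/mol too low.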